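`CC(C)[C@@H:5]1[CH:1]=[CH:6][C:4]1=O`

How long is C4-C5 at the top of the path that opens this ring? I start from the drawing: `CC(C)[C@@H:5]1[CH:1]=[CH:6][C:4]1=O>>CC(C)/[CH:5]=[CH:1]\[CH:6]=[C:4]=O`. On the left I see a four-membered ring. Its atoms are C5, C1, C6 and C4. C4 carries the carbonyl oxygen. C1 and C6 share the ring double bond. C5 bears the isopropyl group and one hydrogen. On the right the ring is gone. An open chain runs from the isopropyl group through C5, C1 and C6 to C4 and its oxygen.

The step drawn here, read from left to right, is an electrocyclic ring opening of a cyclobutenone to a vinylketene.

One bond breaks: C4-C5. The drawing asks for more. C1-C5 rises to a double bond. C4-C6 rises to a double bond. C6-C1 drops to a single bond. So I have four bonds to follow. How far has each one come at the saddle point? Does charge shift between the two ends of the breaking bond? How high is the climb?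

I take the distance now. The ring begins with a C4-C5 distance of 1.57 Å at the reactant end of the path, and the optimised saddle point has a C4-C5 distance of 2.13 Å at the transition state.

Bond orders are my next tool, and the bond orders are of Wiberg's kind, in the IAO basis and the charges are IAO charges, at B3LYP-D3(BJ)/def2-SVP. The saddle point has C4-C5 with a bond order of 0.42 at the transition state. C4-C5 stands at 58% of its change in bond order. The neighbouring bonds carry C4-C6 with a bond order of 1.34, C1-C5 with a bond order of 1.35 and C6-C1 with a bond order of 1.42.

Now the two ends of the breaking bond. For C4 I read a charge of 0.37 e on C4 at the reactant end of the path and a charge of 0.39 e on C4 at the transition state. For C5 I read a charge of -0.15 e on C5 at the reactant end of the path and a charge of -0.21 e on C5 at the transition state.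

Where between reactant and product does this structure lie? The saddle point is central, and the path has a single stage.

That leaves the energy. Energies are given in free energy (harmonic, 1 M) at ωB97M-V/def2-TZVP//B3LYP-D3(BJ)/def2-SVP in the gas phase, unless something else is named, and a barrier is counted from the reactant at its lowest located minimum. The calculation gives a barrier of 30.2 kcal/mol in free energy (harmonic, 1 M) above the reactant at its lowest located minimum at ωB97M-V/def2-TZVP//B3LYP-D3(BJ)/def2-SVP in the gas phase for the opening. Where does the step end? The open chain stands at a reaction energy in free energy (harmonic, 1 M) between the reactant and the product, each at its lowest located minimum at ωB97M-V/def2-TZVP//B3LYP-D3(BJ)/def2-SVP in the gas phase that comes to -5.1 kcal/mol.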